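The reactant side holds two molecules, a trimethylsilyl azide and a vinyl acetate: `C[Si](C)(C)[N:3]=[N+:5]=[N-:7].CC(=O)O[CH:4]=[CH2:2]>>CC(=O)O[C@@H:4]1[N:7]=[N:5][N:3]([Si](C)(C)C)[CH2:2]1`. The azide is a chain of three nitrogen atoms that hangs on silicon; the alkene carries an acetoxy group on one carbon and two hydrogens on the other. Two bonds form, N3-C2 and N7-C4, and none breaks, so a ring of five atoms closes. As to where the path begins, at the reactant end of the path the two partners lie side by side in one complex.

Reactant end of the path, transition state, product end: in that order, the labelled atoms' IAO charges, at B3LYP-D3(BJ)/def2-SVP, in e: N3 -0.52, -0.41, -0.33; N5 0.35, 0.20, 0.00; N7 -0.26, -0.21, -0.25; C2 -0.33, -0.27, -0.18; C4 0.05, 0.03, 0.14. N5 is the middle nitrogen of the azide chain, drawn with a formal positive charge in the reactant and with none in the ring, and on the way to the transition state N5 has become more negative by 0.15 e: the largest such shift among the labelled atoms. N3 is the nitrogen that bears the trimethylsilyl group and bonds to the methylene carbon C2; the largest shift toward positive charge among the labelled atoms on the way to the transition state is N3's: 0.11 e.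

Again reactant end, transition state, product end of the path: the Wiberg orders (IAO basis, at B3LYP-D3(BJ)/def2-SVP) of the bonds that change: N3-C2 0.00, 0.40, 0.98; N7-C4 0.00, 0.38, 0.99; N3-N5 1.60, 1.47, 1.23; C2-C4 1.91, 1.49, 0.98; N5-N7 2.25, 2.05, 1.74. N3-C2 joins the silylated nitrogen to the unsubstituted end of the alkene, N7-C4 joins the terminal nitrogen to the carbon that bears the acetoxy group, and none of the bonds that form or break is clearly ahead at the transition state: each has gone through 38% to 41% of its change in bond order. The synchronicity at the transition state is 0.97: it is counted only over the bonds that form or break (N3-C2 and N7-C4), not over those that only change their order, and 1 would mean that all of them have gone through the same share of their change in bond order. Added up over the changing bonds that end at one atom, the Wiberg orders at the reactant end of the path, at the transition state and at the product end come to: N5 (N3-N5 and N5-N7): 3.85, 3.52, 2.97, at the transition state neither lowest nor highest by as much as 0.10; N3 (N3-C2 and N3-N5): 1.60, 1.87, 2.21, at the transition state neither lowest nor highest by as much as 0.10. For the ring closure of the azide chain onto the alkene carbons the calculation gives a barrier in electronic energy above the separated molecules at ωB97M-V/def2-TZVP//B3LYP-D3(BJ)/def2-SVP in the gas phase that comes to 23.8 kcal/mol.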